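Bonds to be broken in `c1coc([C:6]2=[CH:5][C@@H:4]3O[C@H:2]2[CH:9]=[CH:8]3)c1>>o1[cH:2][cH:9][cH:8][cH:4]1.c1coc([C:6]#[CH:5])c1`: C2-C6 and C4-C5; no pair of atoms unbonded in the reactant ends up bonded, and what gets made is bond order between atoms already joined. The step drawn here, read from left to right, is a retro-Diels-Alder loss of an alkyne from a 7-oxanorbornadiene to a furan. The reactant first, walked by its atoms. A six-membered carbon ring runs C2, C6, C5, C4, C8, C9 and back to C2, with two double bonds in it, C5-C6 and C9-C8. An oxygen bridges C2 and C4 across that ring. C2 and C4 are the bridgeheads, and the oxygen closes two five-membered rings with them. Each bridgehead bears one hydrogen and is bonded to one carbon of each alkene: C2 to C6 and C9, C4 to C5 and C8. The molecule has one substituent, on C6: a furyl group, a furan ring attached through the carbon next to its oxygen. C5, C8 and C9 each carry one hydrogen. Of the two bonds to break, C2-C6 reaches the carbon with the furyl group and C4-C5 a carbon with a hydrogen. The two bonds from the bridgeheads to the oxygen stay in place, and the furyl group stays unchanged. The fragment holding the bridging oxygen becomes a furan ring of five atoms, in which C2-C9 and C8-C4 each rise to a double bond and C9-C8 drops to a single bond; C2 and C4 keep their hydrogens. The other fragment is a terminal alkyne: C5-C6 rises to a triple bond, with the hydrogen on C5 and the furyl group on C6. Counted from the reactant at its lowest located minimum: electronic energies, gas phase, geometries from B3LYP-D3(BJ)/def2-SVP throughout. The barrier of this step: 35.4 kcal/mol at B3LYP-D3(BJ)/def2-SVP; 34.5 kcal/mol at B3LYP-D3(BJ)/def2-TZVP; the move, -0.9 kcal/mol. Over 153 steps of the class, computed alike, that change has a median of -1.6 kcal/mol; its middle eight tenths run from -2.4 kcal/mol to -1.2 kcal/mol: this step lies over the upper end of that span. For a next step of this class computed alike: add the class's median to the barrier at B3LYP-D3(BJ)/def2-SVP and allow for 0.8 kcal/mol: so near the sum came to the barrier at B3LYP-D3(BJ)/def2-TZVP in eight of ten or more of these steps. For this step too the sum came within the allowance: 33.8 kcal/mol, 0.7 kcal/mol from its barrier at B3LYP-D3(BJ)/def2-TZVP.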